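Question: which molecules meet in this step, and which bonds between its labelled atoms are new or changed on the product side?

In `C[C:9](=[O:3])[CH:2]=[C:6]=[O:4]`, a methyl group and the carbonyl oxygen O3 sit on C9, while C2 carries one hydrogen and stands between C9 and the ketene carbon C6, which bears O4. In `c1csc([C:8]#[CH:10])c1`, C8 carries a thiophene ring, attached through the ring carbon next to sulfur, and C10, at the other end of the triple bond, carries one hydrogen. The product side is `C[c:9]1[o:3][cH:10][c:8](-c2cccs2)[c:6](=[O:4])[cH:2]1`. The step drawn here, read from left to right, is a [4+2] cycloaddition of an alpha-oxoketene with an alkyne to a 4H-pyran-4-one.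

The product holds a six-membered ring with one oxygen in it. O3-C10 is one new bond and C6-C8 is the other; no bond breaks as drawn. O3-C9 drops to a single bond, C9-C2 rises to a double bond, and C2-C6 drops to a single bond. C10-C8 drops from a triple to a double bond. In the new ring, the thiophene-bearing C8 lies next to the carbonyl carbon C6, and the hydrogen-bearing C10 lies next to the ring oxygen O3.

The two levels differ in how the energy is computed, not in the structures: the geometries are those of B3LYP-D3(BJ)/def2-SVP; a reaction energy is the difference between the separate, relaxed molecules of the two sides; the energies are electronic, in the gas phase. From B3LYP-D3(BJ)/def2-SVP to B3LYP-D3(BJ)/def2-TZVP this step's reaction energy goes from -63.3 kcal/mol to -54.1 kcal/mol, a shift of +9.2 kcal/mol. Among the 277 steps counted for this class, the median shift is +7.7 kcal/mol, with eight of ten between +7.0 kcal/mol and +8.8 kcal/mol; this step is among those counted and lies over that span. For a further step in this class, add 7.7 kcal/mol to the value at B3LYP-D3(BJ)/def2-SVP, and the result estimates that step's reaction energy at B3LYP-D3(BJ)/def2-TZVP; 1.1 kcal/mol is the margin, as far as that span reaches from the median; such a margin covers the move from one level to the other and says nothing of the error left at the second. For this step the rule yields -63.3 kcal/mol plus 7.7 kcal/mol, that is -55.6 kcal/mol, where B3LYP-D3(BJ)/def2-TZVP gives -54.1 kcal/mol, a gap of 1.5 kcal/mol, outside the margin.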